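One bond has to be made and one broken in `C[C:2](=O)[N:9](C)/[CH:6]=[N:1]/c1ccccc1Cl>>C[C:2](=O)[N:1](c1ccccc1Cl)/[CH:6]=[N:9]/C`: C2-N1 forms and C2-N9 breaks. As drawn, from left to right, this step is a 1,3-shift of an acyl group between the two nitrogens of an amidine. Reactant and product are isomers of one another. The reactant carries its acetyl group on N9, a nitrogen that also bears a methyl group and is singly bonded to C6. C6 bears one hydrogen and is doubly bonded to N1, whose other substituent is a phenyl ring with a chlorine on the carbon next to the point of attachment. C2, the carbonyl carbon of the acetyl group, is bonded to a methyl group and a doubly bound oxygen atom. In the product the acetyl group stands on N1, which has three single bonds: to C2, to C6 and to the chlorinated ring. N9 has two neighbours there, its methyl group and C6. N9-C6 rises to a double bond, and C6-N1 drops to a single bond. Every structure stays as optimised in the gas phase; a solvent model changes the energy alone; barriers are heights above the reactant at its lowest located minimum; one level serves throughout, B3LYP-D3(BJ)/def2-SVP, and the energies are electronic. This step's barrier is 38.6 kcal/mol in the gas phase and 38.1 kcal/mol in a conductor-like polarizable continuum model of acetonitrile: a change of -0.5 kcal/mol. With 86 steps of this class counted, eight of ten shifts lie from -3.8 kcal/mol to -0.8 kcal/mol, around a median of -2.1 kcal/mol; this step, itself counted, lies above that span. Turning to a further step of this class, take 2.1 kcal/mol off its barrier in the gas phase to estimate the one in the conductor-like model of acetonitrile; that estimate has a margin of 1.7 kcal/mol (so far does the span reach from its median); that margin is on the change of medium alone; with 1.7 kcal/mol of margin on 2.1 kcal/mol, eight cases of ten share the sign of the shift, while its size runs from -3.8 kcal/mol to -0.8 kcal/mol. Carried out on this step, the rule gives 38.6 kcal/mol less 2.1 kcal/mol, that is 36.5 kcal/mol; the barrier computed in the conductor-like model of acetonitrile is 38.1 kcal/mol, and that leaves 1.6 kcal/mol, inside the margin; had nothing been taken off, only 0.5 kcal/mol would lie between the two: this step is served better without the rule; a step past the span's end nearer the median may still be inside the margin, which goes by the longer side.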